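How wide is the gap between a chair and a boat when the same six atoms swap the same bonds? Let us put the molecule on the board: `FC(F)(F)O[C:6]([CH2:3][CH2:4][CH:1]=[CH2:2])=[CH2:8]`. C6 carries the oxygen of the trifluoromethoxy group and is double-bonded to the methylene end C8. From C6 a chain of two methylene carbons, C3 and C4, runs to C1, and C1 is double-bonded to the methylene end C2. We read the change off the labelled reaction: `FC(F)(F)O[C:6]([CH2:3][CH2:4][CH:1]=[CH2:2])=[CH2:8]>>FC(F)(F)O[C:6](=[CH2:3])[CH2:8][CH2:2][CH:1]=[CH2:4]`.

C2-C8 forms and C4-C3 breaks. In the same step C1-C4 rises to a double bond and C3-C6 rises to a double bond, while C2-C1 drops to a single bond and C6-C8 drops to a single bond. Drawn without labels, the product `C=CCCC(=C)OC(F)(F)F` is the reactant again, with the trifluoromethoxy group still on C6.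

Where, then, is the fork? The bonds give us none: both paths make and break exactly these bonds. The fork lies in the name of the shape. C2, C8, C6, C3, C4 and C1 form a ring of six atoms at the transition state, and one path goes through a boat, the other through a chair.

Our yardstick for the bonds goes on the board: by bond order is meant the Wiberg bond order in the IAO basis, by charge the IAO charge, at B3LYP-D3(BJ)/def2-SVP. Now we have three questions. How far has each changing bond come at each transition state? How high is each barrier? And what sets the two transition states apart?

We begin at the boat, with the bond being made and the bond being lost. C2-C8 stands at 44% of its change in bond order at the boat transition state, and C4-C3 stands at 55% of its change in bond order. Now we walk the chair path and look at the same two bonds. C2-C8 stands at 51% of its change in bond order at the chair transition state, and C4-C3 stands at 49% of its change in bond order. Where does each saddle point sit along its path? The transition state is central in both paths.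

Energies come next. The level is ωB97M-V/def2-TZVP//B3LYP-D3(BJ)/def2-SVP in the gas phase and the energies are given in electronic energy, unless something else is named; a barrier is counted from the reactant at its lowest located minimum. We start with the two sides of each reaction: the reaction energy in electronic energy between the separate, relaxed molecules of the two sides at ωB97M-V/def2-TZVP//B3LYP-D3(BJ)/def2-SVP in the gas phase on the chair path, -0.8 kcal/mol, and that on the boat path, 0.0 kcal/mol, are about the same. Now we turn to the barriers, both counted from the one reactant. Going from the chair path to the boat path raises the barrier in electronic energy above the reactant at its lowest located minimum at ωB97M-V/def2-TZVP//B3LYP-D3(BJ)/def2-SVP in the gas phase by 6.7 kcal/mol, from 36.9 kcal/mol to 43.6 kcal/mol. The verdict stands beside that gap: the chair path is favoured over the boat path, of the paths computed.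

What, then, differs between the two saddle points? We try the four carbons of the making and breaking bonds, and ask about their charges. The two paths are about the same in the charge on C2, the charge on C4, the charge on C3 and the charge on C8, all at the transition state. Now we set the two changing bonds side by side, starting with the bond being made. The share of its change in bond order that C2-C8 has made at the boat transition state, 44%, is smaller than that at the chair transition state, 51%. And the bond being lost? The share of its change in bond order that C4-C3 has made at the chair transition state, 49%, is smaller than that at the boat transition state, 55%.

A second pair of barriers goes on the board beside the gap: the barrier in electronic energy above the reactant at its lowest located minimum at B3LYP-D3(BJ)/def2-SVP in the gas phase on the chair path, 32.0 kcal/mol, is lower than that on the boat path, 38.0 kcal/mol.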